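`O=[C:2]1[O:5][CH2:7][CH:4]=[CH:9][C@H:6]1C1CCC1`

Two bonds have to break here, C6-C2 and C7-O5, and three have to gain double-bond character, O5-C2, C6-C9 and C4-C7, while C9-C4 drops to a single bond. Let us walk round the ring of `O=[C:2]1[O:5][CH2:7][CH:4]=[CH:9][C@H:6]1C1CCC1`. It has six atoms: C2, O5, C7, C4, C9 and C6. The carbonyl carbon C2 is bonded to the ring oxygen O5 and to C6, and C6 carries the cyclobutyl group. Once C6-C2 and C7-O5 are gone, C2 leaves with its two oxygens as carbon dioxide, `O=C=O`. The four carbons that remain, C6, C9, C4 and C7, form an open chain, the diene `[CH2:7]=[CH:4]/[CH:9]=[CH:6]\C1CCC1`, with the cyclobutyl group still on C6. All six changes belong to the same step.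

We have the saddle point of this step and the minima on both sides optimised at B3LYP-D3(BJ)/def2-SVP, and every other level we look at is a single point on those geometries. Three things are open. How high is this saddle point above the ring? How far does that number differ from level to level? And where does the reaction energy stand at each level?

We start at the geometry's own level. Energies are given in electronic energy at B3LYP-D3(BJ)/def2-SVP in the gas phase, unless something else is named, and a barrier is counted from the reactant at its lowest located minimum. The passage from the ring to the saddle point has a barrier in electronic energy above the reactant at its lowest located minimum at B3LYP-D3(BJ)/def2-SVP in the gas phase that comes to 43.7 kcal/mol. For the whole step, from the ring to carbon dioxide and the diene, the calculation has a reaction energy of 1.0 kcal/mol in electronic energy between the separate, relaxed molecules of the two sides at B3LYP-D3(BJ)/def2-SVP in the gas phase.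

Now the single points, one level after another. What does M06-2X/6-31G(d) say about these structures? We arrive at a barrier in electronic energy above the reactant at its lowest located minimum at M06-2X/6-31G(d)//B3LYP-D3(BJ)/def2-SVP in the gas phase that comes to 52.7 kcal/mol. In electronic energy in the gas phase, the change from B3LYP-D3(BJ)/def2-SVP to M06-2X/6-31G(d)//B3LYP-D3(BJ)/def2-SVP raises the barrier, counted from the reactant at its lowest located minimum, by 9.0 kcal/mol. The two sides of the step come out with a reaction energy of 7.1 kcal/mol in electronic energy between the separate, relaxed molecules of the two sides at M06-2X/6-31G(d)//B3LYP-D3(BJ)/def2-SVP in the gas phase.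

The remaining two levels, as their names show, share a basis set and differ in the functional. What does each one give? Taking ωB97M-V/def2-TZVP next, we have a barrier in electronic energy above the reactant at its lowest located minimum at ωB97M-V/def2-TZVP//B3LYP-D3(BJ)/def2-SVP in the gas phase that comes to 49.8 kcal/mol. In electronic energy in the gas phase, the change from B3LYP-D3(BJ)/def2-SVP to ωB97M-V/def2-TZVP//B3LYP-D3(BJ)/def2-SVP raises the barrier, counted from the reactant at its lowest located minimum, by 6.1 kcal/mol. For the whole step we write down a reaction energy of 1.1 kcal/mol in electronic energy between the separate, relaxed molecules of the two sides at ωB97M-V/def2-TZVP//B3LYP-D3(BJ)/def2-SVP in the gas phase.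

Taking ωB97X-D/def2-TZVP in turn, we have a barrier in electronic energy above the reactant at its lowest located minimum at ωB97X-D/def2-TZVP//B3LYP-D3(BJ)/def2-SVP in the gas phase that comes to 48.7 kcal/mol. In electronic energy in the gas phase, the change from B3LYP-D3(BJ)/def2-SVP to ωB97X-D/def2-TZVP//B3LYP-D3(BJ)/def2-SVP raises the barrier, counted from the reactant at its lowest located minimum, by 4.9 kcal/mol. For the ring against carbon dioxide and the diene, we write beside it a reaction energy of -1.4 kcal/mol in electronic energy between the separate, relaxed molecules of the two sides at ωB97X-D/def2-TZVP//B3LYP-D3(BJ)/def2-SVP in the gas phase.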